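Trust nothing yet, and read the drawing before any number: `CCO[c:7]1nc[cH:2][n:5][n:3]1.Fc1ccccc1[C:8]#[CH:9]>>CCO[c:7]1nc[cH:2][c:8](-c2ccccc2F)[cH:9]1.[N:5]#[N:3]`. The ring of `CCO[c:7]1nc[cH:2][n:5][n:3]1` has six atoms, three of them nitrogen. In it, C7 carries the ethoxy group and stands between N3 and the unlabelled ring nitrogen. C2 carries a hydrogen and is bonded to N5, and N5 is bonded to N3. On the alkyne `[CH:9]#[C:8]c1ccccc1F`, C8 carries the fluorinated phenyl ring and C9 carries a hydrogen. Two bonds must form, C7-C9 and C2-C8, and two must break, C7-N3 and N5-C2. N3 and N5 leave as `N#N`, and C8 and C9 stay bonded to each other inside `CCO[c:7]1[cH:9][c:8](-c2ccccc2F)[cH:2]cn1`. The ring of `CCO[c:7]1[cH:9][c:8](-c2ccccc2F)[cH:2]cn1` has six atoms, one of them nitrogen. The ethoxy group stays on C7 and the fluorinated phenyl ring stays on C8.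

The step drawn here, read from left to right, is a Diels-Alder reaction of a triazine or pyridazine with an alkyne in which dinitrogen leaves in the same kinetic step. From the saddle point the path followed at this level leads down to the aromatic ring and dinitrogen and passes the bicyclic adduct's geometry without stopping at a minimum.

A sceptic asks what each number means. Fix the terms: unless something else is named, an energy here is an electronic energy at B3LYP-D3(BJ)/def2-SVP in the gas phase and a barrier is counted from the complex of the two partners. Bond orders need the same care: by bond order is meant the Wiberg bond order in the IAO basis, by charge the IAO charge.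

How high is the saddle point between these partners? The calculation finds a 31.1 kcal/mol barrier at B3LYP-D3(BJ)/def2-SVP in the gas phase, in electronic energy, above the complex of the two partners. Beside it stands a 31.5 kcal/mol barrier at ωB97M-V/def2-TZVP//B3LYP-D3(BJ)/def2-SVP in the gas phase, in electronic energy, above the complex of the two partners. Where does the transition state lie? The transition state is reached at 16% of the stretch of the path in which the bonds change. How far have the bonds come there? Judged by how far the bond changes have come at the transition state, 21% on average (under 40% early, over 60% late), the transition state is early; the per cent of the stretch says where it lies on the way, which is another measure. What stands at C7-C9 and C2-C8 at that point, and at C7-N3 and N5-C2? Once 16% of the stretch of the path in which the bonds change lies behind, the electronic energy at B3LYP-D3(BJ)/def2-SVP in the gas phase has come to 31.1 kcal/mol above the complex of the two partners; C7-C9 measures 2.07 Å (bond order 0.39), C2-C8 measures 2.16 Å (0.35), C7-N3 measures 1.40 Å (1.14), N5-C2 measures 1.39 Å (1.24). Is C7-N3 ahead of N5-C2 at the transition state? At the transition state, C7-N3 and N5-C2 are about equally far along.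

Do C7-C9 and C2-C8 change together, or one after the other? Along the path C7-C9 and C2-C8 change together. And C7-N3 against N5-C2? Along the path C7-N3 and N5-C2 change together. Does C7-C9 move before C7-N3 goes, or the reverse? Along the path C7-C9 changes before C7-N3. How far apart do those two bonds lie along the stretch? C7-C9 has made half of its change by 26% of the stretch of the path in which the bonds change, and C7-N3 has made half of its change by 67% of that stretch. The path runs in two stages through a single transition state, with no minimum between them.

What do C7-N3 and N5-C2 measure at the middle of the stretch, and what do C7-C9 and C2-C8 measure there? Once 50% of the stretch of the path in which the bonds change lies behind, the electronic energy at B3LYP-D3(BJ)/def2-SVP in the gas phase has come to 7.1 kcal/mol below the complex of the two partners; C7-C9 measures 1.54 Å (bond order 0.97), C2-C8 measures 1.52 Å (0.98), C7-N3 measures 1.58 Å (0.82), N5-C2 measures 1.56 Å (0.86). The path goes on beyond the point at 50% of that stretch: the energy there is still 84.9 kcal/mol above the minimum at the product end of the path. The calculation gives a reaction energy of -92.0 kcal/mol at B3LYP-D3(BJ)/def2-SVP in the gas phase, in electronic energy, between the minima at the two ends of the path.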